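Notes to self, starting from the drawing: `CO[c:2]1o[cH:6][cH:8][cH:3]1.c1coc([CH:5]=[O:4])n1>>CO[C@:2]12O[C@H:6]([CH:8]=[CH:3]1)[O:4][C@@H:5]2c1ncco1`. In `CO[c:2]1[cH:3][cH:8][cH:6]o1` the five-membered ring holds one oxygen, and the two carbons bonded to it are C2 and C6. C2 carries the methoxy group and C6 carries a hydrogen, with C3 and C8 between them on the other side of the ring. In `[O:4]=[CH:5]c1ncco1` the aldehyde carbon C5 is double-bonded to O4 and joined directly to a second five-membered ring, one holding oxygen and nitrogen. As drawn, from left to right, this step is a hetero-Diels-Alder reaction of a diene with a heterodienophile. Two bonds form, C2-C5 and C6-O4. C5-O4 drops to a single bond, and so do C2-C3 and C8-C6, while C3-C8 rises to a double bond. In the product `CO[C@:2]12[CH:3]=[CH:8][C@H:6]([O:4][C@@H:5]1c1ncco1)O2` the old ring oxygen bridges C2 and C6. At the transition state the reacting atoms form a ring of six atoms, and the shape is endo.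

From the structures alone one would expect the methoxy group to make the ring electron-rich and the attached ring to make the carbonyl electron-poor. The forecaster reasoned that positive charge should build on C6 with only the ring oxygen to support it. It reasoned that this orientation should get less help than the opposite one. The forecaster thought that the ring would pay a price for giving up its delocalization. The forecaster mistook the new carbon-oxygen bond for a comparatively weak one that should trim the energy released, though such a bond is about as strong as a carbon-carbon single bond. The forecaster expected a barrier pushed up by these costs and a step that would stay exothermic.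

Now the energies. The setting, unless another is named: electronic energy, ωB97M-V/def2-TZVP//B3LYP-D3(BJ)/def2-SVP, the gas phase, with a barrier measured from the separated molecules. Up to the saddle point, the calculation gives a 20.7 kcal/mol barrier in electronic energy above the separated molecules at ωB97M-V/def2-TZVP//B3LYP-D3(BJ)/def2-SVP in the gas phase. On that climb, the blind forecast of 27.0 kcal/mol for the barrier in electronic energy above the separated molecules at ωB97M-V/def2-TZVP//B3LYP-D3(BJ)/def2-SVP in the gas phase proved 6.3 kcal/mol too high.

The same saddle point also has a 25.6 kcal/mol barrier in electronic energy above the complex of the two partners at ωB97M-V/def2-TZVP//B3LYP-D3(BJ)/def2-SVP in the gas phase. Counted from the complex of the two partners the barrier in electronic energy at B3LYP-D3(BJ)/def2-SVP in the gas phase is 8.1 kcal/mol higher than counted from the separated molecules. One caution: in a basis of this size each partner borrows the other's basis functions once the two are close, which lowers the complex and the transition state by a few kcal/mol against the separated molecules (basis-set superposition).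

Next I hold the structures fixed and change only the level of theory. One set of structures, the saddle point and the minima on both sides as optimised at B3LYP-D3(BJ)/def2-SVP, gives a barrier in electronic energy above the separated molecules in the gas phase of 19.7 kcal/mol at B3LYP-D3(BJ)/def2-SVP, 26.2 kcal/mol at B3LYP/6-31G(d), 20.3 kcal/mol at M06-2X/6-311+G(d,p), 20.8 kcal/mol at ωB97X-D/def2-SVP and 20.7 kcal/mol at ωB97M-V/def2-TZVP. Each shift below starts from the level of the geometry. Going from B3LYP-D3(BJ)/def2-SVP to B3LYP/6-31G(d)//B3LYP-D3(BJ)/def2-SVP, in electronic energy in the gas phase, raises the barrier, counted from the separated molecules, by 6.5 kcal/mol. Going from B3LYP-D3(BJ)/def2-SVP to ωB97X-D/def2-SVP//B3LYP-D3(BJ)/def2-SVP, in electronic energy in the gas phase, raises the barrier, counted from the separated molecules, by 1.1 kcal/mol. Going from B3LYP-D3(BJ)/def2-SVP to M06-2X/6-311+G(d,p)//B3LYP-D3(BJ)/def2-SVP, in electronic energy in the gas phase, moves the barrier, counted from the separated molecules, by 0.6 kcal/mol: the two values count as about the same.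

Last come the continuum models. The barrier, counted from the separated molecules, rises by 1.4 kcal/mol on the way from the gas phase into a conductor-like polarizable continuum model of acetonitrile, at B3LYP-D3(BJ)/def2-SVP, in electronic energy, and the barrier, counted from the separated molecules, rises by 1.1 kcal/mol on the way from the gas phase into the SMD (solvation model based on density) continuum model of acetonitrile, at B3LYP-D3(BJ)/def2-SVP, in electronic energy. The barrier, counted from the separated molecules, moves by 0.8 kcal/mol on the way from the gas phase into a conductor-like polarizable continuum model of toluene, at B3LYP-D3(BJ)/def2-SVP, in electronic energy: the two values count as about the same, and the barrier, counted from the separated molecules, moves by 0.8 kcal/mol on the way from the gas phase into the SMD (solvation model based on density) continuum model of toluene, at B3LYP-D3(BJ)/def2-SVP, in electronic energy: the two values count as about the same.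

That leaves where the step leads. The step has a reaction energy that comes to -1.4 kcal/mol in electronic energy between the separate, relaxed molecules of the two sides at ωB97M-V/def2-TZVP//B3LYP-D3(BJ)/def2-SVP in the gas phase. The blind forecast of -6.0 kcal/mol for the reaction energy in electronic energy between the separate, relaxed molecules of the two sides at ωB97M-V/def2-TZVP//B3LYP-D3(BJ)/def2-SVP in the gas phase proved 4.6 kcal/mol too low. The path has a reaction energy that comes to 3.7 kcal/mol in electronic energy between the minima at the two ends of the path at ωB97M-V/def2-TZVP//B3LYP-D3(BJ)/def2-SVP in the gas phase. The same path has a reaction energy that comes to 12.7 kcal/mol in electronic energy between the minima at the two ends of the path at B3LYP-D3(BJ)/def2-SVP in the gas phase.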